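We start with what the forecaster had in front of it: the structures, the bonds that change, the level, the medium and the question. It had no number of the calculation, neither an energy nor a length. So let us draw what it saw.

The step as drawn is `CN(C)[C:6]([O:1][CH2:3][CH:7]=[CH2:2])=[S:9]>>CN(C)[C:6](=[O:1])[S:9][CH2:2][CH:7]=[CH2:3]`. As drawn, from left to right, this step is a concerted [3,3] rearrangement of an O-allylic thiono compound to the S-allylic thiolo compound.

We read the labels along the chain. O1 joins C6 to the allyl unit at C3, C7 is the middle carbon, and C2 is the methylene end. C6 also carries S9 by a double bond, and it carries the dimethylamino group. In the step, S9-C2 forms and O1-C3 breaks. C7-C2 drops to a single bond and C3-C7 rises to a double bond, while C6-O1 rises to a double bond and S9-C6 drops to a single bond.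

The forecaster reasoned that a carbon-oxygen double bond would be far stronger than a carbon-sulfur double bond. It reasoned that a carbon-sulfur single bond to the allyl carbon would cost little. The forecaster concluded that the step should be strongly exothermic. The forecaster inferred that the transition state should therefore lie early, nearer the reactant than the product. It reasoned that a stretching O1-C3 would leave negative charge on the fragment around C6 and positive character on the allyl fragment. It supposed that the nitrogen lone pair of the dimethylamino group should stabilise such a polar transition state and should bring the barrier down, but this premise is probably mistaken, since that lone pair is a donor and does not stabilise negative charge on the fragment around C6. From these features the forecaster guessed a figure for the barrier. The forecaster expected O1-C3 to be stretched beyond a normal single bond but still some way from broken. It expected S9-C2 to be still long. It reasoned that the size of sulfur would keep that distance long, and that bond formation would lag behind bond breaking in an early, polar transition state.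

Now we turn to the calculation, and we take the questions one at a time: how high, how long, and where the top stands. The reacting atoms O1, C3, C7, C2, S9 and C6 form a ring of six atoms at the transition state, a chair.

We fix our convention on the board: barriers are counted from the minimum at the reactant end of the path; unless something else is named they are given in electronic energy with zero-point energy, in the gas phase, at ωB97M-V/def2-TZVP//B3LYP-D3(BJ)/def2-SVP. The climb comes out as a barrier of 31.2 kcal/mol in electronic energy with zero-point energy above the minimum at the reactant end of the path at ωB97M-V/def2-TZVP//B3LYP-D3(BJ)/def2-SVP in the gas phase. The blind forecast of 26.0 kcal/mol for the barrier in electronic energy with zero-point energy above the minimum at the reactant end of the path at ωB97M-V/def2-TZVP//B3LYP-D3(BJ)/def2-SVP in the gas phase came out 5.2 kcal/mol too low. For the whole step we write down a reaction energy of -13.9 kcal/mol in electronic energy with zero-point energy between the minima at the two ends of the path at ωB97M-V/def2-TZVP//B3LYP-D3(BJ)/def2-SVP in the gas phase. We also note that the path runs in one stage.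

The breaking bond goes on the board next. We begin with O1-C3 measuring 1.44 Å at the reactant end of the path, and then comes O1-C3 measuring 1.88 Å at the transition state. The forecast of 1.92 Å for O1-C3 came out 0.04 Å too long, which counts as a hit.

For the sulfur end, we write S9-C2 measuring 1.84 Å at the product end of the path and then S9-C2 measuring 2.57 Å at the transition state. The forecast of 2.52 Å for S9-C2 came out 0.05 Å too short, which counts as a hit.

The motion across the top has a single imaginary frequency of 430i cm-1. Within that motion, of the stretching of the two forming and breaking bonds in the imaginary mode, O1-C3 makes up 79%.

How far have the bonds come at the top? We need our measure for that: charges are IAO charges and bond orders are Wiberg bond orders in the IAO basis, at B3LYP-D3(BJ)/def2-SVP. For the forming and breaking bonds we write an S9-C2 bond order of 0.32 at the transition state and an O1-C3 bond order of 0.44. Around C6 the board carries a C6-O1 bond order of 1.33 and an S9-C6 bond order of 1.28. Inside the allyl unit it carries a C3-C7 bond order of 1.35 and a C7-C2 bond order of 1.57. Counted as progress, S9-C2 has made 32% of its change in bond order, and O1-C3 has made 51% of its change in bond order. On average the two forming and breaking bonds stand at 42% of their change in bond order, alongside a synchronicity of 0.78 at the transition state. At the transition state, O1-C3 is further along than S9-C2. The blind forecast that the transition state would be early does not hold: the transition state is central.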